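One bond has to form and two have to break in `O=[C:4]([N:6]=[N+:7]=[N-:2])[C:3](F)(F)F>>[N:2]#[N:7].O=[C:4]=[N:6][C:3](F)(F)F`: C3-N6 forms, C3-C4 breaks and N6-N7 breaks. As drawn, from left to right, this step is a Curtius rearrangement. The left side is one molecule, `[N-:2]=[N+:7]=[N:6][C:4](=O)[C:3](F)(F)F`, an acyl azide with no ring and no hydrogen atom. Its carbonyl carbon C4 has three neighbours: a doubly bonded oxygen, the trifluoromethyl carbon C3, and N6, the inner end of the azide chain. That chain runs N6, N7, N2, with double bonds drawn between each pair, a formal plus charge on N7 and a formal minus charge on N2. N6 has two neighbours, C4 and N7, and carries no charge as drawn. C3 carries three fluorine atoms besides C4. Those three fluorine atoms stay on C3, and the doubly bonded oxygen stays on C4: no bond to fluorine or oxygen is made or broken. The chain splits between N6 and N7, and N6 stays with the carbon part as N7 and N2 leave it. The right side holds two molecules, `[N:2]#[N:7]` and `O=[C:4]=[N:6][C:3](F)(F)F`. N7-N2 rises to a triple bond, and that pair of atoms is dinitrogen. C4-N6 rises to a double bond. C4 now bears two double bonds, one to oxygen and one to N6, and N6 bears the trifluoromethyl group through the new bond to C3; the second product is an isocyanate. Electronic energies in the gas phase, barriers from the reactant at its lowest located minimum; both levels on geometries from B3LYP-D3(BJ)/def2-SVP. At B3LYP-D3(BJ)/def2-SVP this step's barrier is 41.0 kcal/mol, at B3LYP-D3(BJ)/def2-TZVP 34.7 kcal/mol: a move by -6.3 kcal/mol. Of its class 203 steps are computed alike: for them that move has a median of -5.7 kcal/mol, and eight of ten lie between -6.8 kcal/mol and -5.2 kcal/mol: this step lies inside that span. The barrier at B3LYP-D3(BJ)/def2-SVP with the class's median added came within 1.1 kcal/mol of the barrier at B3LYP-D3(BJ)/def2-TZVP in eight of ten or more of these steps: allow for as much on a next step of the class. Tried on this step: 35.3 kcal/mol expected, 34.7 kcal/mol found at B3LYP-D3(BJ)/def2-TZVP: off by 0.6 kcal/mol, inside the allowance.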